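`C=CO[C@H:2]([C:9]#[CH:1])[O:6][c:7]1[cH:5][cH:13][cH:8][cH:4][cH:12]1`

C5-C1 has to be made and O6-C2 has to be broken in the step `C=CO[C@H:2]([C:9]#[CH:1])[O:6][c:7]1[cH:5][cH:13][cH:8][cH:4][cH:12]1>>C=CO[CH:2]=[C:9]=[CH:1][C@H:5]1[C:7](=[O:6])[CH:12]=[CH:4][CH:8]=[CH:13]1`. The step drawn here, read from left to right, is a propargyl Claisen-type [3,3]-sigmatropic rearrangement to an allene. In the computed transition state, the group on the carbon losing its bond to oxygen is pseudo-axial: seen along the breaking bond, it lies nearer than that carbon's hydrogen to the carbon beyond the oxygen; a further search found a pseudo-equatorial saddle point about as high in electronic energy, so this record holds one of the two found, not shown lowest.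

The reactant, `[CH:1]#[C:9][C@@H:2](OC=C)[O:6][c:7]1[cH:5][cH:13][cH:8][cH:4][cH:12]1`, is a phenyl ether: O6 joins C7 of a benzene ring to C2, and C2 also carries a vinyloxy group, a hydrogen and the terminal alkyne C9-C1. The product, `C=CO[CH:2]=[C:9]=[CH:1][C@@H:5]1[CH:13]=[CH:8][CH:4]=[CH:12][C:7]1=[O:6]`, is a cyclohexadienone with an allene attached at the ring carbon C5. The new bond C5-C1 joins the terminal carbon of the alkyne to the ring carbon next to C7. C5 bears a hydrogen and becomes the saturated carbon of the ring; it is the stereocentre drawn in the product, and C2 is the stereocentre drawn in the reactant. O6-C2 is lost, which leaves O6 bonded to C7 alone, and C7-O6 rises to a double bond, the ketone of the product. C2-C9 rises to a double bond, and C9-C1, drawn triple in the reactant, is drawn double in the product. C9 is the central carbon of the allene. Its two ends are C2, with the vinyloxy group and a hydrogen, and C1, with a hydrogen and the bond to C5. Within the ring, C5-C7, C5-C13, C7-C12 and C8-C4 each drop to a single bond, and C13-C8 and C4-C12 each rise to a double bond.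

In this class one molecule becomes another; the geometries, the harmonic frequencies and the energies all come from one level, B3LYP-D3(BJ)/def2-SVP in the gas phase; for both reaction energies the reactant side's energy is taken off the product side's: a difference between the reactant and the product, each at its lowest located minimum. In electronic energy the reaction energy is 6.5 kcal/mol, with zero-point energy 5.9 kcal/mol: this step's correction comes to -0.6 kcal/mol. Zero-point energy is what vibrations hold even at absolute zero; no molecule is gained or lost here, so the correction reflects stiffer or softer vibrations, not more or fewer of them. Over 14,077 computed steps of every class in which one molecule becomes another (up to 26 non-hydrogen atoms), 0.0 kcal/mol is the median correction, and from -0.9 kcal/mol to +1.8 kcal/mol lie four in five; so a step of no known class is estimated by its electronic reaction energy unchanged, with 1.8 kcal/mol as the margin. -0.9 kcal/mol is the median correction of 197 counted steps of this one class; four in five of them lie from -1.2 kcal/mol to -0.3 kcal/mol; the step told here stands inside that range. For a further step of the class: take 0.9 kcal/mol off its electronic reaction energy to obtain the one with zero-point energy; margin 0.6 kcal/mol, that range's farthest reach from its median; what the margin covers is the correction's spread, not the error of a reaction energy. Here the rule by the count of molecules leaves 6.5 kcal/mol as it stands, and the calculation gives 5.9 kcal/mol: a gap of 0.6 kcal/mol, inside that rule's margin of 1.8 kcal/mol. The class's rule, worked likewise: 6.5 kcal/mol less 0.9 kcal/mol gives 5.6 kcal/mol, 0.3 kcal/mol from the computed 5.9 kcal/mol, inside the class's margin of 0.6 kcal/mol; on this step the class's rule is the closer of the two.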